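The forecaster could see the drawn structures, the list of bonds that change, and the method that was to be applied. It could see no energy, no distance and no charge from the calculation.

What the drawings show is plain enough. The starting material is `COOC(N)=O`, written with labels as `N[C:8](=[O:5])[O:7][O:3][CH3:4]`. A methyl group, C4, sits on the outer peroxide oxygen O3. That oxygen is joined to O7, O7 is joined to the carbon C8, and C8 carries both an amino group and the doubly bonded oxygen O5. In the product, `N/[C:8](=[O+:5]/[CH3:4])[O:7][O-:3]`, the methyl group has moved across. The bond C4-O5 forms and the bond C4-O3 breaks. O5 is then drawn with a positive formal charge and O3 with a negative one. The five atoms C4, O3, O7, C8 and O5 make up the ring through which the methyl group has to pass.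

The forecaster reasoned that this is a substitution at the methyl carbon, with O5 attacking and O3 leaving. It argued that a ring of five atoms would keep the two oxygens and the carbon away from the straight line that such a substitution should like, and that this bend would cost energy on top of the price of breaking a bond to a methyl carbon. The forecaster held that the amino group should help O5 to attack, and that the neighbouring oxygen should help O3 to carry its new negative charge. It expected, all the same, that separating charges with nothing around the molecule would be costly, so that the product should lie high above the starting material. From this the forecaster concluded that the barrier would be high and that the transition state would come late, close in look to the product. It therefore expected the new bond to O5 to be the shorter of the two partial bonds, and the old bond to O3 to be clearly stretched.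

Now to the geometry. The calculation finds that the path has a single stage. For reference, the old bond starts with a C4-O3 distance of 1.42 Å at the reactant end of the path, and the new one ends with a C4-O5 distance of 1.45 Å at the product end of the path. At the saddle point the calculation gives 1.94 Å for C4-O5 and 2.14 Å for C4-O3 at the transition state.

Bond orders and charges come next, and they need a definition: charges are IAO charges and bond orders are Wiberg bond orders in the IAO basis, at B3LYP-D3(BJ)/def2-SVP. On that scale the calculation gives a bond order of 0.44 for C4-O5 at the transition state and a bond order of 0.42 for C4-O3. By the same count, the two forming and breaking bonds have made 54% of their change in bond order on average. The leaving oxygen goes from a charge of -0.19 e on O3 at the reactant end of the path to a charge of -0.43 e on O3 at the transition state.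

The energies come next, and a convention is needed: barriers are counted from the minimum at the reactant end of the path; unless something else is named they are given in electronic energy, in the gas phase, at ωB97M-V/def2-TZVP//B3LYP-D3(BJ)/def2-SVP. For the methyl shift the calculation gives a barrier of 70.3 kcal/mol in electronic energy above the minimum at the reactant end of the path at ωB97M-V/def2-TZVP//B3LYP-D3(BJ)/def2-SVP in the gas phase. For the step as a whole it gives a reaction energy of 43.7 kcal/mol in electronic energy between the minima at the two ends of the path at ωB97M-V/def2-TZVP//B3LYP-D3(BJ)/def2-SVP in the gas phase.

That leaves the verdicts, item by item. On the new bond, the blind forecast of 1.90 Å for C4-O5 at the transition state came out 0.04 Å too short, which counts as a hit. On the old bond, the forecast of 2.05 Å for C4-O3 came out 0.09 Å too short, which counts as a hit. On the place of the saddle point along the path, the blind forecast that the transition state would be late does not hold: this is a central transition state. On the height of the climb, the blind forecast of 50.0 kcal/mol for the barrier in electronic energy above the minimum at the reactant end of the path at ωB97M-V/def2-TZVP//B3LYP-D3(BJ)/def2-SVP in the gas phase came out 20.3 kcal/mol too low.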